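`C=C/[CH:2]=[CH:8]\[CH:3]=[CH:1]/[CH2:7]OC(F)(F)F>>C=C[CH2:2]/[CH:8]=[CH:3]\[CH:1]=[CH:7]\OC(F)(F)F`

`C=C/[CH:2]=[CH:8]\[CH:3]=[CH:1]/[CH2:7]C(F)(F)F>>C=C[CH2:2]/[CH:8]=[CH:3]\[CH:1]=[CH:7]\C(F)(F)F`

Each of the two reactions drawn here, read from left to right, is a [1,5]-sigmatropic hydrogen shift.

The two structures differ at one place, the group on C7: the trifluoromethoxy member bears a trifluoromethoxy group, bonded to C7 through oxygen, and the trifluoromethyl member bears a trifluoromethyl group, bonded to C7 through its carbon. Each reactant is an open chain of seven carbon atoms. A vinyl unit stands at one end of the chain, attached to C2; double bonds join C2 to C8 and C3 to C1; and C7, at the other end, is a saturated carbon holding H7, one further hydrogen and the varied group. In both reactions the H7-C7 bond breaks and the H7-C2 bond forms. C8-C2 drops to a single bond, as does C1-C3; C3-C8 rises to a double bond, as does C7-C1. The varied group therefore sits directly on a reacting atom, the carbon that loses H7. Each product is again an open chain: C2 is a saturated carbon holding the former H7 and the unchanged vinyl unit, and C7 is a doubly bonded carbon carrying one hydrogen and the varied group.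

Both levels are asked on one set of geometries, optimised at B3LYP-D3(BJ)/def2-SVP; all barriers here are electronic energies in the gas phase; both members' barriers are counted from the reactant at its lowest located minimum; a gap is called only where it is larger than 1.0 kcal/mol. At M06-2X/def2-TZVP one finds a barrier of 39.5 kcal/mol for the trifluoromethoxy member and of 43.4 kcal/mol for the trifluoromethyl member: the two lie 3.9 kcal/mol apart, and the trifluoromethoxy member has the lower barrier. The trifluoromethoxy member comes to a barrier of 38.8 kcal/mol at ωB97M-V/def2-TZVP, the trifluoromethyl member to one of 42.6 kcal/mol; the trifluoromethoxy member's is the lower by 3.8 kcal/mol. Going from M06-2X/def2-TZVP to ωB97M-V/def2-TZVP, the barrier of the trifluoromethoxy member moves by -0.7 kcal/mol, that of the trifluoromethyl member by -0.8 kcal/mol; taken as the trifluoromethyl member's barrier less the trifluoromethoxy member's, the gap is +3.9 kcal/mol at M06-2X/def2-TZVP and +3.8 kcal/mol at ωB97M-V/def2-TZVP, a move of 0.1 kcal/mol. Across 146 counted pairs of 105 reactions in this class, by size, the median move is 0.2 kcal/mol for a barrier and 0.1 kcal/mol for a gap, and eight gaps of ten move by 0.4 kcal/mol or less; of the 58 pairs whose gap is called at M06-2X/def2-TZVP, the order is kept at ωB97M-V/def2-TZVP by 53, turned round by none and too close to call for 5; the count holds this pair too. Turning to a further pair of the class, the gap at M06-2X/def2-TZVP carries over to ωB97M-V/def2-TZVP as it is, within 0.4 kcal/mol in eight cases of ten; the barriers themselves move at least twice as far: 0.2 kcal/mol in the median against 0.1 kcal/mol; these numbers leave aside how near either level comes to the truth. The gap of this pair moves by 0.1 kcal/mol, which lies within the 0.4 kcal/mol of eight in ten; the trifluoromethoxy member has the lower barrier at M06-2X/def2-TZVP and at ωB97M-V/def2-TZVP alike: the order holds.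

How often such an estimate holds was counted on some computed cases of the class; for further cases it may hold less often.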